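`CC(C)(C)[C:8]([C:3]1=[C:6]([CH3:9])CCC1)=[O:4]>>CC(C)(C)/[C:8](=[C:3]1\CCC[C:6]1=[CH2:9])[OH:4]`

`Fc1cccc([C:8]([C:3]2=[C:6]([CH3:9])CCC2)=[O:4])c1>>Fc1cccc(/[C:8](=[C:3]2\CCC[C:6]2=[CH2:9])[OH:4])c1`

Read from left to right, both reactions drawn here are of one class: each is a [1,5] sigmatropic shift of hydrogen from a methyl group, cis to the carbonyl group, to the oxygen of an enone or enal, giving a dienol.

What stays the same in the tert-butyl member and the 3-fluorophenyl member is the reacting core. Each reactant is a ketone built on a five-membered carbocycle that holds one ring double bond. In each, ring atom C3 carries the carbonyl carbon C8, with O4 as the carbonyl oxygen; C3 is double-bonded to ring atom C6, and C6 carries the methyl carbon C9, one of whose hydrogens is named H9. The reacting atoms form the chain O4, C8, C3, C6, C9, H9. In both reactions H9-C9 breaks and H9-O4 forms in the same step, which takes H9 from carbon to oxygen. Along the chain, C9-C6 rises to a double bond, C3-C8 rises to a double bond, C6-C3 drops to a single bond and C8-O4 drops to a single bond. The one group that is changed sits on C8. In the tert-butyl member it is a tert-butyl group, joined through its quaternary carbon; in the 3-fluorophenyl member it is a benzene ring joined through one ring carbon, with fluorine meta to that carbon. The group's own bond to C8 is drawn single on both sides, and C8 stands next to O4, the atom that gains H9. Each product is a dienol: C8 bears the hydroxyl group and the changed group and is double-bonded to ring atom C3, while C6 carries C9 as an exocyclic methylene group.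

The numbers compared are electronic energies in the gas phase; at 1.0 kcal/mol or less a gap counts as too close to call; the zero of both barriers is the reactant at its lowest located minimum; each structure is the one optimised at B3LYP-D3(BJ)/def2-SVP, whatever the level of its energy.

The tert-butyl member's barrier stands at 29.4 kcal/mol and the 3-fluorophenyl member's at 27.8 kcal/mol at B3LYP/def2-SVP; the 3-fluorophenyl member's is the lower by 1.6 kcal/mol.

The tert-butyl member comes to a barrier of 29.0 kcal/mol at B3LYP-D3(BJ)/def2-SVP, the 3-fluorophenyl member to one of 28.1 kcal/mol; the gap, 0.9 kcal/mol, is too close to call.

Going from B3LYP/def2-SVP to B3LYP-D3(BJ)/def2-SVP, the barrier of the tert-butyl member moves by -0.4 kcal/mol, that of the 3-fluorophenyl member by +0.3 kcal/mol; the 3-fluorophenyl member's barrier less the tert-butyl member's makes a gap of -1.6 kcal/mol before the change and of -0.9 kcal/mol after, a move of 0.7 kcal/mol.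

Across 148 counted pairs of 120 reactions in this class, a gap moves by 0.1 kcal/mol in the median where a barrier moves by 0.3 kcal/mol (sizes alone), and by 0.5 kcal/mol or less in eight pairs of ten; of the 57 pairs whose gap is called at B3LYP/def2-SVP, the order at B3LYP-D3(BJ)/def2-SVP is the same in 47, the reverse in none and too close to call in 10; the class's count takes in this pair too.

Where a further pair of the class comes in, the gap at B3LYP-D3(BJ)/def2-SVP is estimated as the gap at B3LYP/def2-SVP, plus or minus 0.5 kcal/mol in eight cases of ten; against a gap's 0.1 kcal/mol, a barrier's own median move is 0.3 kcal/mol: twice as much or more; these numbers are on the change of level alone, not on how true either level is.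

This pair's gap moves by 0.7 kcal/mol, beyond the allowance of 0.5 kcal/mol; the order of the two is called at B3LYP/def2-SVP and too close to call at B3LYP-D3(BJ)/def2-SVP.

How often such an estimate holds was counted on some computed cases of the class; for further cases it may hold less often.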